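`Clc1ccc([C:4]2=[CH:5][CH2:1][CH2:9]2)cc1`

Keep your eye on four bonds, C1-C9, C1-C5, C4-C9 and C5-C4, as you read this reaction: `Clc1ccc([C:4]2=[CH:5][CH2:1][CH2:9]2)cc1>>Clc1ccc([C:4]([CH:5]=[CH2:1])=[CH2:9])cc1`. The step drawn here, read from left to right, is an electrocyclic ring opening of a cyclobutene. What do you start from? You have a ring of four carbons, and you can walk round it by label: C4, C5, C1, C9, and back to C4. C4 and C5 share the ring's double bond. C1 and C9 are the two methylene carbons, joined to each other by a single bond. What hangs on this ring? C4 carries a benzene ring, and that benzene ring has a chlorine on the carbon opposite the point of attachment. C5 carries one hydrogen. C1 and C9 each carry two hydrogens. The aryl group therefore stands on one end of the ring's double bond, and the other end bears hydrogen.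

Now, what has to change? Which bond is lost? C1-C9 breaks, and this is the one bond of the step that goes. Does any new pair of atoms get joined? None does, and the four-membered ring is gone. What becomes of the other three bonds? C1-C5 rises to a double bond, and C1 is now a methylene end of an open chain. C4-C9 rises to a double bond, and C9 is another methylene end. C5-C4 drops to a single bond, and this bond links the two new double bonds of the diene, `[CH2:1]=[CH:5][C:4](=[CH2:9])c1ccc(Cl)cc1`. The chlorinated benzene ring stays on C4.

Both barriers are electronic energies in the gas phase, counted from the reactant at its lowest located minimum, on geometries from B3LYP-D3(BJ)/def2-SVP. -0.8 kcal/mol: by so much this step's barrier moves from B3LYP/def2-SVP, 36.3 kcal/mol, to B3LYP-D3(BJ)/def2-SVP, 35.5 kcal/mol. The 208 steps of its class computed alike show -0.7 kcal/mol in the median for that change, eight of ten between -1.0 kcal/mol and +0.1 kcal/mol: this step lies inside that span. What to allow for on a next step of this class computed alike: 0.8 kcal/mol around the barrier at B3LYP/def2-SVP with the class's median added, as in eight of ten or more of these steps. For this step the sum is 35.6 kcal/mol and the barrier at B3LYP-D3(BJ)/def2-SVP 35.5 kcal/mol: 0.1 kcal/mol apart, within the allowance.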